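`CS[C:3](=[S:7])[O:2][CH2:1][CH2:9]C(C)(C)C`

A methylthio group, O2 and a doubly bonded sulfur, S7, sit on C3, and a tert-butyl group sits on C9, in the step `CS[C:3](=[S:7])[O:2][CH2:1][CH2:9]C(C)(C)C>>CS[C:3]([SH:7])=[O:2].CC(C)(C)[CH:9]=[CH2:1]`.

As drawn, from left to right, this step is a Chugaev elimination.

What is the reactant? It is one open-chain molecule, `CS[C:3](=[S:7])[O:2][CH2:1][CH2:9]C(C)(C)C`, with no ring and no formal charge. C3 is the carbon of a xanthate ester. O2 links C3 to C1, a methylene carbon. C1 is bonded to C9, and C9 carries the tert-butyl group, a second hydrogen and H9.

How are the two ends of the reacting chain connected? S7 reaches C9 through C3, O2 and C1. H9 stands on C9 at one end of this chain, and S7 is the sulfur at the other.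

Which bonds break, and which form? Two bonds break: H9-C9 and C1-O2. One bond forms: H9-S7. Three other bonds change their order: C9-C1 rises to a double bond, O2-C3 rises to a double bond, and C3-S7 drops to a single bond. All six changes belong to the same step, and at the saddle point the reacting atoms H9, S7, C3, O2, C1 and C9 form a ring of six atoms. The methylthio group and the tert-butyl group keep all their own bonds as drawn.

What does the step yield? It yields two neutral molecules. In `[CH2:1]=[CH:9]C(C)(C)C` the new double bond stands at the end of the chain, and C9 bears the tert-butyl group and one hydrogen. In `CS[C:3](=[O:2])[SH:7]` C3 bears the methylthio group, O2 as a carbonyl oxygen, and S7, which now bears the former H9.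

Both barriers count from the reactant at its lowest located minimum, at B3LYP-D3(BJ)/def2-SVP, with geometries and harmonic frequencies of that level, as an ideal gas at 298.15 K and 1 atm; in this class one molecule passes through the saddle point. The Gibbs free energy of activation is the electronic barrier plus the changes in zero-point energy and thermal enthalpy, plus the entropy term, which is minus the temperature times the change in entropy. In electronic energy 39.9 kcal/mol, in free energy 34.8 kcal/mol: this reaction's correction comes to -5.1 kcal/mol. The entropy term alone comes to -0.2 kcal/mol: a single molecule keeps its translation and nearly all its rotation on the way to the saddle point. Over 109 counted reactions of the class: a median of -4.8 kcal/mol, -5.9 kcal/mol to -3.2 kcal/mol for four in five; here it lies inside that range. Among these reactions a correction of -4.8 kcal/mol brought the electronic barrier to the one in free energy, within a margin of 1.6 kcal/mol, in at least four cases in five. For this reaction the median correction gives 35.1 kcal/mol, the computed barrier 34.8 kcal/mol: a gap of 0.3 kcal/mol, inside the margin.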